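What does swapping the trimethylsilyl group on the alkyne for a chloro group do to the barrier of this ring closure?

Let us start with what the drawing shows, here for the trimethylsilyl member: `Cl[C:7]([CH:10]=[C:5]=[O:3])=[O:2].C[Si](C)(C)[C:1]#[CH:8]>>C[Si](C)(C)[c:1]1[c:5](=[O:3])[cH:10][c:7](Cl)[o:2][cH:8]1`. The partner `Cl[C:7]([CH:10]=[C:5]=[O:3])=[O:2]` is common to both members, with a chlorine and O2 on C7, and O3 on C5. The one change sits on the alkyne, at C1: a trimethylsilyl group in `C[Si](C)(C)[C:1]#[CH:8]`, a chlorine in `Cl[C:1]#[CH:8]`. C1 is itself a reacting atom. The new bond C5-C1 forms at it. Its neighbour C8 carries a hydrogen, and O2-C8 forms there, so a ring closes.

Before any numbers, look at the reasoning of a forecaster who saw only the structures. The forecaster reasoned that the alkyne would donate electrons through C1 into C5. It thought the trimethylsilyl group would make C1 a better donor, and it expected the chloro group to do the opposite. The forecaster assumed that the size of the silyl group would eat into this advantage. The forecaster concluded that the trimethylsilyl member would have the lower barrier, and it guessed a definite size for the gap.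

For the numbers, what follows is electronic energy at ωB97M-V/def2-TZVP on geometries from B3LYP-D3(BJ)/def2-SVP in the gas phase wherever nothing else is named, with each barrier counted from the separated molecules. The order of the two members: the blind forecast that the trimethylsilyl member would have the lower barrier holds: the barrier in electronic energy above the separated molecules at ωB97M-V/def2-TZVP//B3LYP-D3(BJ)/def2-SVP in the gas phase for the trimethylsilyl member, 20.0 kcal/mol, is lower than that for the chloro member, 28.5 kcal/mol. On the size of the difference, the blind forecast of 2.5 kcal/mol for the gap by which the trimethylsilyl member would lie below the other, both barriers taken in electronic energy above the separated molecules at ωB97M-V/def2-TZVP//B3LYP-D3(BJ)/def2-SVP in the gas phase, came out 6.0 kcal/mol too small. Set side by side, the barrier in electronic energy above the separated molecules at ωB97M-V/def2-TZVP//B3LYP-D3(BJ)/def2-SVP in the gas phase of the chloro member lies 8.5 kcal/mol above that of the trimethylsilyl member.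

Now we can open up each transition state, and for that, by bond order is meant the Wiberg bond order in the IAO basis, by charge the IAO charge, at B3LYP-D3(BJ)/def2-SVP. The group stands on C1. The bond to ask about next is C5-C1. C5-C1 at the transition state of the chloro member, 2.18 Å, is longer than that bond at the transition state of the trimethylsilyl member, 1.98 Å. Look then at the two atoms of that bond. At the atom carrying the group, the charge on C1 at the transition state of the chloro member, -0.17 e, is more positive than that at the transition state of the trimethylsilyl member, -0.34 e. At its partner, the charge on C5 at the transition state of the trimethylsilyl member, 0.42 e, and that at the transition state of the chloro member, 0.43 e, are about the same. Now compare the two new bonds within one structure: at the transition state of the trimethylsilyl member, C5-C1 is further along than O2-C8. Along the path as a whole, the transition state is early in both members. At the end of the path, the reaction energy in electronic energy between the separate, relaxed molecules of the two sides at ωB97M-V/def2-TZVP//B3LYP-D3(BJ)/def2-SVP in the gas phase for the chloro member, -49.8 kcal/mol, is lower than that for the trimethylsilyl member, -42.2 kcal/mol.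

That leaves the bond at the neighbouring carbon. O2-C8 at the transition state of the trimethylsilyl member, 2.31 Å, is longer than that bond at the transition state of the chloro member, 2.16 Å. Does the barrier go along with the O2-C8 distance in this pair?

In this pair the lower barrier in electronic energy above the separated molecules at ωB97M-V/def2-TZVP//B3LYP-D3(BJ)/def2-SVP in the gas phase goes with the longer O2-C8 distance at the transition state.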